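`FC(F)(F)[C:7]1=[CH:3][C@H:6](c2ncco2)[O:9]1>>FC(F)(F)[C:7](/[CH:3]=[CH:6]/c1ncco1)=[O:9]`

`C[Si](C)(C)[C@H:6]1[CH:3]=[C:7](C(F)(F)F)[O:9]1>>C[Si](C)(C)/[CH:6]=[CH:3]/[C:7](C(F)(F)F)=[O:9]`

One class holds both reactions shown: taken from left to right as drawn, either one is a four-electron ring opening of a 2H-oxete.

The two structures differ at one place: the group on C6 is oxazol-2-yl in the oxazol-2-yl member and trimethylsilyl in the trimethylsilyl member. On the left-hand side of each reaction stands a four-membered ring of O9, C7, C3 and C6, with a double bond between C7 and C3 and a trifluoromethyl group on C7. On the right-hand side stands an open-chain ketone with its carbonyl carbon at C7. In both reactions the O9-C6 bond breaks, and with it the ring is gone. O9-C7 rises to a double bond, C3-C6 rises to a double bond, and C7-C3 drops to a single bond. The changed group stands directly on C6 on each side, an atom whose bonds change. On the left-hand side C6 is the ring carbon bonded to O9 and C3, and it bears the group and one hydrogen. On the right-hand side C6 is the chain carbon doubly bonded to C3, and it bears the same two. The oxazol-2-yl member has C6 bonded to the carbon between the oxygen and the nitrogen of its five-membered ring. The trimethylsilyl member has C6 bonded to silicon.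

What is compared throughout is the electronic reaction energy at B3LYP-D3(BJ)/def2-SVP; the structures of reactants and products were optimised once, in the gas phase, and both media use them; a difference of 1.0 kcal/mol or less is too close to call; above that, the lower reaction energy is the more negative or less positive one; a reaction energy is, for both members, the difference between the reactant and the product, each at its lowest located minimum, left-hand side subtracted from right-hand side. Taken in the gas phase, the reaction energy is -35.0 kcal/mol in the oxazol-2-yl member's case and -27.7 kcal/mol in the trimethylsilyl member's, so that the oxazol-2-yl member lies 7.3 kcal/mol lower. In a conductor-like polarizable continuum model of toluene the reaction energy of the oxazol-2-yl member is -35.3 kcal/mol and that of the trimethylsilyl member -28.0 kcal/mol; the two differ by 7.3 kcal/mol, with the oxazol-2-yl member the lower. The trimethylsilyl member's reaction energy less the oxazol-2-yl member's equals the energy of an exchange on paper, in which the trimethylsilyl member's reaction runs forwards and the oxazol-2-yl member's backwards. The step from the gas phase to the conductor-like model of toluene changes the reaction energy of the oxazol-2-yl member by -0.3 kcal/mol and that of the trimethylsilyl member by -0.3 kcal/mol: the difference stays at +7.3 kcal/mol, the same to the tenth. For 368 pairs from 264 reactions of the class, this change of medium shifts a reaction energy by 0.5 kcal/mol and the difference within a pair by 0.3 kcal/mol, median sizes; in eight pairs out of ten the difference changes by at most 0.6 kcal/mol; a lower member is named in the gas phase in 303 pairs; in the conductor-like model of toluene that member stays lower in 295, gives way in none, and the call is too close in 8; this pair was itself counted. Given a further pair from this class, the difference in the gas phase is kept as the estimate in the conductor-like model of toluene, with 0.6 kcal/mol either way covering eight cases out of ten; in 295 of the 303 ranked pairs the lower member stays the same; for a single reaction energy the median shift is 0.5 kcal/mol, above the difference's 0.3 kcal/mol yet under two times that; the counts compare one setting with the other and give no verdict on the continuum model. In this pair the difference is the same to the tenth at both settings, within the rule's 0.6 kcal/mol; the oxazol-2-yl member stays the lower member, in the gas phase and in the conductor-like model of toluene.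

How often such an estimate holds was counted on some computed cases of the class; for further cases it may hold less often.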